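Study note, read straight off the drawing, with the groups at the reacting atoms in view: `C/[N:8]=[C:6](\C)[O:2][c:1]1ccccc1C(F)(F)F>>C[N:8]([C:6](C)=[O:2])[c:1]1ccccc1C(F)(F)F`. As drawn, from left to right, this step is a Chapman rearrangement. The left side is one neutral molecule, an aryl imidate. Its benzene ring carries O2 at C1, and the ring carbon next to C1 carries a trifluoromethyl group. O2 is bonded to C6 as well. C6 bears a methyl group and a double bond to N8, and N8 bears a methyl group of its own. The right side is also one neutral molecule, a tertiary amide with its nitrogen, N8, on the ring at C1 and its carbonyl oxygen, O2, on C6. The two sides hold the same atoms; they are isomers. The new bond on the product side is C1-N8, and the bond that is gone is C1-O2. O2 and N8 are attached to C6 on both sides of the arrow, so the ring carbon changes partner within one unit of three atoms. Inside that unit, O2-C6 rises to a double bond and C6-N8 drops to a single bond. N8 has two neighbours on the left and three on the right; O2 has two on the left and one on the right. A reaction energy here is the product side's energy less the reactant side's, taken between the reactant and the product, each at its lowest located minimum; in this class one molecule becomes another; everything here is at B3LYP-D3(BJ)/def2-SVP in the gas phase, the geometries and harmonic frequencies too; 298.15 K, every species an ideal gas at 1 atm. The correction of this step is +0.9 kcal/mol: its reaction energy is -17.6 kcal/mol in electronic energy and -16.7 kcal/mol in free energy. By itself the entropy term is +0.4 kcal/mol: no molecule is gained or lost, so little free motion is traded for vibration or back; zero-point energy and thermal enthalpy make up the other +0.5 kcal/mol of the correction. Leaving the class aside and counting all 14,077 computed steps in which one molecule becomes another, none larger than 26 non-hydrogen atoms, the median of the corrections is 0.0 kcal/mol and four in five fall between -1.7 kcal/mol and +2.8 kcal/mol; for a step whose class is not counted, that gives: the electronic reaction energy as it stands, margin 2.8 kcal/mol. Within the class, over 151 counted steps, the correction has its median at +1.0 kcal/mol; +0.4 kcal/mol to +1.9 kcal/mol holds four of five; this step lies inside that range. The finer rule puts the reaction energy in free energy of a further step of the class at its electronic reaction energy plus 1.0 kcal/mol, margin 0.9 kcal/mol, as far as that range reaches from the median; what the margin covers is the correction's spread, not the error of a reaction energy. Here the rule by the count of molecules leaves -17.6 kcal/mol as it stands, and the calculation gives -16.7 kcal/mol: a gap of 0.9 kcal/mol, inside that rule's margin of 2.8 kcal/mol. With the class known, -17.6 kcal/mol plus 1.0 kcal/mol comes to -16.6 kcal/mol, which leaves 0.1 kcal/mol to the computed -16.7 kcal/mol, inside the class's margin of 0.9 kcal/mol; the nearer estimate is the class's.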